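`[H]/N=C\[C:5](N)=[C:3](\[CH:9]=O)[NH2:2]`

C5-C9 has to be made and C3-C9 has to be broken in `[H]/N=C\[C:5](N)=[C:3](\[CH:9]=O)[NH2:2]>>[H]/N=C\[C:5](N)([CH:9]=O)[C-:3]=[NH2+:2]`. What is called its class here: steps of two public data sets, computed anew, whose bonds form, break and change in order between the same elements and in the same pattern as this one's. The reactant is a small open chain of four carbons with no formal charge on any atom. Its one carbon-carbon double bond as drawn is C3-C5. C3 carries two groups: the amino group of N2 and a formyl group, whose carbon is C9. C5 carries two others: a second amino group and an imine group, a carbon with one hydrogen joined by a double bond to a nitrogen with one hydrogen. C9 bears one hydrogen and a doubly bonded oxygen, and both stay on it through the step. The formyl group is the unit that changes its point of attachment: it starts on C3 and ends on C5, a shift between neighbouring carbons. Two further bonds change in the same step. C3-C5 drops to a single bond. C3-N2 rises to a double bond. No hydrogen changes place: N2 holds two hydrogens on both sides, and the imine group and the second amino group stay on C5. The four labelled atoms are N2, C3, C5 and C9. At the saddle point three of them form a ring, and a bond that changes lies outside it. The product has C5-C9 as its new bond, and C5 now bears four groups: the amino group, the imine group, the formyl group and C3. C3 now has two neighbours, C5 and N2, and carries a formal negative charge. N2 carries a formal positive charge, and the product as drawn has no net charge. Gas phase, electronic energies, barriers from the minimum at the reactant end of the path; the geometries come from B3LYP-D3(BJ)/def2-SVP. 58.0 kcal/mol at M06-2X/def2-TZVP, 57.1 kcal/mol at ωB97M-V/def2-TZVP: this step's barrier moves by -0.9 kcal/mol between the two. In its class, 116 steps computed alike, the same change comes to -0.3 kcal/mol in the median and to between -1.1 kcal/mol and +0.6 kcal/mol in eight of ten: this step lies inside that span. Between M06-2X/def2-TZVP and ωB97M-V/def2-TZVP the class's median move is small, -0.3 kcal/mol: on a next step of this class computed alike it is the allowance that counts: 0.9 kcal/mol around the barrier at M06-2X/def2-TZVP with the median added, as in eight of ten or more of these steps. For this step too the sum came within the allowance: 57.7 kcal/mol, 0.6 kcal/mol from its barrier at ωB97M-V/def2-TZVP; taken as it is, the barrier at M06-2X/def2-TZVP misses that at ωB97M-V/def2-TZVP by 0.9 kcal/mol; this step is one of the 116 steps counted.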